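What can be read off the drawing before any number is asked for? The reactant `C[C:7](C)([CH3:8])[CH2:1][CH:3]=[O:9]` is an aldehyde. Its carbonyl carbon C3 carries the oxygen O9 and is joined to the methylene carbon C1. C1 is joined to C7, a carbon with four carbon neighbours, three of them methyl groups. One of these methyl carbons is C8, and it carries the hydrogen H8. The products are `C[C:7](C)=[CH2:8]` and `[OH:9][CH:3]=[CH2:1]`.

Which bonds must change to get there? O9-H8 forms. C8-H8 breaks, and C7-C1 breaks. C7-C8 rises to a double bond, C1-C3 rises to a double bond, and C3-O9 drops to a single bond. The six reacting atoms O9, C3, C1, C7, C8 and H8 make up one ring at the transition state.

What would one expect from this alone? The forecaster reasoned that the cyclic shift of electrons needs no intermediate, so it expected a single transition state and one stage. The forecaster argued that an enol is a poorer home for the hydrogen than a carbonyl compound, so the step should run uphill. From an uphill step it inferred that the transition state would be late. The forecaster thought that the oxygen would accept the hydrogen readily and that cleaving a carbon-carbon single bond would be the costliest part. It therefore expected C8-H8 to change before C7-C1. For the barrier, the forecaster judged that an uncatalysed neutral fragmentation of this kind should be demanding, that the stable alkene would trim the cost, and that the enol would add to it.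

Two conventions have to be known before the path can be followed. On energies, energies are given in electronic energy at B3LYP-D3(BJ)/def2-SVP in the gas phase, unless something else is named, and a barrier is counted from the minimum at the reactant end of the path. On the bonds, bond orders are Wiberg bond orders in the IAO basis.

Where do the three bonds that form or break stand in the opening part of the stretch? The calculation gives that at 26% of the stretch of the path in which the bonds change the electronic energy at B3LYP-D3(BJ)/def2-SVP in the gas phase is 31.4 kcal/mol above the minimum at the reactant end of the path, with O9-H8 at 1.74 Å (bond order 0.07), C8-H8 at 1.10 Å (0.87), C7-C1 at 2.02 Å (0.74).

The next thing to know is where the top of the path lies. According to the calculation, the transition state lies at 66% of the stretch of the path in which the bonds change. On the hydrogen there, C8-H8 and O9-H8 are about equally far along at the transition state.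

What do the hydrogen and the two carbons C7 and C1 show beyond the top? The calculation gives that at 76% of the stretch of the path in which the bonds change the electronic energy at B3LYP-D3(BJ)/def2-SVP in the gas phase is 48.3 kcal/mol above the minimum at the reactant end of the path, with O9-H8 at 1.03 Å (bond order 0.67), C8-H8 at 1.60 Å (0.19), C7-C1 at 2.43 Å (0.14).

Does the path contain anything besides this one passage? On the shape of the path: the blind forecast that the path would run in one stage holds: the path has a single stage. On the position of the transition state: the forecast that the transition state would be late does not hold: judged by how far the bond changes have come, the transition state is central.

Can a sequence be told? For the carbon-carbon bond the calculation gives that C7-C1 is half changed at 56% of the stretch of the path in which the bonds change, and for the bond from carbon to hydrogen that C8-H8 is half changed at 65% of that stretch. On the sequence: the blind forecast that C8-H8 would change before C7-C1 along the path has the numbers leaning against it: they put C7-C1 ahead, though not by enough on every measure for a firm call.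

How high is the top? The calculation gives a barrier of 53.1 kcal/mol in electronic energy above the minimum at the reactant end of the path at B3LYP-D3(BJ)/def2-SVP in the gas phase. A single-point energy on the same geometries gives a barrier of 59.6 kcal/mol in electronic energy above the minimum at the reactant end of the path at ωB97M-V/def2-TZVP//B3LYP-D3(BJ)/def2-SVP in the gas phase. On the height: the blind forecast of 52.0 kcal/mol for the barrier in electronic energy above the minimum at the reactant end of the path at B3LYP-D3(BJ)/def2-SVP in the gas phase came out 1.1 kcal/mol too low, which counts as a hit.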